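`FC(F)[C:4]#[CH:5].C[BH:9]C`

Two bonds have to be made and one broken: C4-B9 and C5-H9 form and B9-H9 breaks, in `FC(F)[C:4]#[CH:5].C[BH:9]C>>C[B:9](C)[C:4](C(F)F)=[CH2:5]`. The step drawn here, read from left to right, is a hydroboration of an alkyne by a free monomeric borane, boron and hydrogen adding to one side over four centres.

Take nothing on trust and read the drawing atom by atom. The partner `[CH:5]#[C:4]C(F)F` has a triple bond between C4 and C5. C4 carries the difluoromethyl group, and C5 is the terminal carbon, with a hydrogen of its own. The other partner, `C[BH:9]C`, has B9 bonded to two methyl groups and to H9. On the right of the arrow, `[CH2:5]=[C:4]([B:9](C)C)C(F)F` has B9 on C4 and the former H9 on C5, so C5 now holds two hydrogens. C4-C5 is drawn triple on the left and double on the right. The difluoromethyl group stays on C4, and neither fluorine takes part in any drawn bond change. Boron has three bonds on each side of the arrow: two to methyl carbons, and a third, to H9 on the left and to C4 on the right. H9 therefore passes from boron to carbon, and the two methyl groups stay where they are.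

Any number is worth only as much as the terms of its count, so those come next. The level is B3LYP-D3(BJ)/def2-SVP in the gas phase and the energies are given in electronic energy, unless something else is named; a barrier is counted from the complex of the two partners. The charges are IAO charges and the bond orders are of Wiberg's kind, in the IAO basis.

Where does the transition state lie? The transition state lies at 34% of the stretch of the path in which the bonds change. How high is the climb to that point? The calculation gives a barrier in electronic energy above the complex of the two partners at B3LYP-D3(BJ)/def2-SVP in the gas phase that comes to 6.7 kcal/mol. Beside it stands a barrier in electronic energy above the complex of the two partners at ωB97M-V/def2-TZVP//B3LYP-D3(BJ)/def2-SVP in the gas phase that comes to 6.9 kcal/mol. How far have the three bonds moved by then, counted in bond order? The three forming and breaking bonds have made 21% of their change in bond order at the transition state, on average: by that measure (under 40% early, over 60% late) it is early; where it lies on the way, in per cent of the stretch, is another measure. Along the path the bonds change in one stage.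

H9 is the atom to watch now. How do C5-H9 and B9-H9 stand further along the path, and what of C4-B9 beside them? In the calculation, at 49% of the stretch of the path in which the bonds change the electronic energy at B3LYP-D3(BJ)/def2-SVP in the gas phase is 5.0 kcal/mol above the complex of the two partners, with C4-B9 at 1.73 Å (bond order 0.61), C5-H9 at 1.66 Å (0.24), B9-H9 at 1.28 Å (0.64). How much of B9-H9 remains further on still, with C4 and C5 holding their new partners? The computed path has it that at 99% of that stretch the energy is -35.3 kcal/mol, with C4-B9 at 1.56 Å (bond order 0.92), C5-H9 at 1.11 Å (0.92), B9-H9 at 2.19 Å (0.03). The point at 99% of that stretch is not the path's end: its energy stands 20.0 kcal/mol above the minimum at the product end of the path. The step as drawn has a reaction energy of -55.3 kcal/mol in electronic energy between the minima at the two ends of the path at B3LYP-D3(BJ)/def2-SVP in the gas phase.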